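`C[C:5](c1cc(F)cc(F)c1)=[CH2:3].C[C:8](=[O:10])[O:6][OH:4]`

Start with what is drawn. C5 carries a methyl group and an aryl ring with two fluorines, while C3 is a bare methylene end, and the double bond C3-C5 joins them. On the peracid, O4 holds H4 and is tied to O6, and O6 sits on C8 next to the carbonyl oxygen O10. Written out with its labels, the step is `C[C:5](c1cc(F)cc(F)c1)=[CH2:3].C[C:8](=[O:10])[O:6][OH:4]>>C[C@:5]1(c2cc(F)cc(F)c2)[CH2:3][O:4]1.C[C:8]([OH:10])=[O:6]`.

As drawn, from left to right, this step is an epoxidation of an alkene by a peracid (the Prilezhaev reaction).

Reading the two sides against each other, C3-O4 and C5-O4 form, so a ring closes on C3, C5 and O4. O4-O6 breaks, O4-H4 breaks and H4-O10 forms, while C3-C5 and C8-O10 drop to single bonds and O6-C8 rises to a double bond. That makes three bonds that form and two that break.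

What would a chemist guess from the drawing alone? The forecaster reasoned, probably mistakenly, that the methyl group and the ring would make C5 the site that O4 attacks; such groups usually make the far carbon, here C3, the more nucleophilic end. It expected C5-O4 to change before H4-O10, which should form on the descent. The forecaster judged the transition state central. The forecaster pictured a single stage through one transition state, with the proton shift finishing on the way down. The forecaster argued that the two fluorines would raise the barrier slightly. The methyl group and the ring should still keep the alkene reasonably reactive.

Now to the path itself. For the numbers from here on, what follows is electronic energy at B3LYP-D3(BJ)/def2-SVP in the gas phase, with each barrier counted from the complex of the two partners, wherever nothing else is named. By bond order is meant the Wiberg bond order in the IAO basis, by charge the IAO charge.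

The atoms to watch are O4 and its neighbours C3, C5, O6 and H4. 25% of the way along the stretch of the path in which the bonds change, the electronic energy at B3LYP-D3(BJ)/def2-SVP in the gas phase lies 20.7 kcal/mol above the complex of the two partners; C3-O4 measures 2.02 Å (bond order 0.30), C5-O4 measures 2.36 Å (0.15), H4-O10 measures 1.66 Å (0.13), O4-H4 measures 1.00 Å (0.73), O4-O6 measures 1.76 Å (0.61). The guess that C5 would be the site of attack does not hold: C3-O4 is ahead of C5-O4.

Where does the transition state lie? The transition state lies at 32% of the stretch of the path in which the bonds change. The blind forecast that the transition state would be central does not hold: at the transition state the several forming and breaking bonds stand, on average, at 26% of their change in bond order; under 40% counts as early and over 60% as late, so it is early; the per cent of the stretch measures something else, the place on the way.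

How high is that transition state? The calculation gives a barrier that comes to 30.8 kcal/mol in electronic energy above the complex of the two partners at ωB97M-V/def2-TZVP//B3LYP-D3(BJ)/def2-SVP in the gas phase. The path's own energy profile has a barrier that comes to 21.3 kcal/mol in electronic energy above the complex of the two partners at B3LYP-D3(BJ)/def2-SVP in the gas phase. The blind forecast of 17.0 kcal/mol for the barrier in electronic energy above the complex of the two partners at B3LYP-D3(BJ)/def2-SVP in the gas phase proved 4.3 kcal/mol too low.

Do the bonds at O4 change all at once or in turn? Along the path C5-O4 lags behind C3-O4, and along the path O4-H4 lags behind O4-O6. For the proton, along the path H4-O10 and O4-H4 change together. Turning to C5-O4 and H4-O10: the blind forecast that C5-O4 would change before H4-O10 along the path stays open: the calculation does not settle it. The forecast that the path would run in one stage holds: the path has a single stage.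

Past the top, watch H4 between O4 and O10, and C5 against O4. 98% of the way along the stretch of the path in which the bonds change, the electronic energy at B3LYP-D3(BJ)/def2-SVP in the gas phase lies 24.0 kcal/mol below the complex of the two partners; C3-O4 measures 1.39 Å (bond order 0.97), C5-O4 measures 1.77 Å (0.70), H4-O10 measures 1.00 Å (0.70), O4-H4 measures 1.60 Å (0.15), O4-O6 measures 2.41 Å (0.02).

The point at 98% of that stretch is not the path's end: its energy stands 29.0 kcal/mol above the minimum at the product end of the path. The step as a whole has a -53.0 kcal/mol reaction energy in electronic energy between the minima at the two ends of the path at B3LYP-D3(BJ)/def2-SVP in the gas phase.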